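On seeing the two reactants, `CC` and `[H]/N=C(/C)OO`, the forecaster thought of a four-centre swap. The bonds that change can be read from the labelled reaction `C[CH3:7].[H]/N=[C:2](/C)[O:3]O>>[H]/N=[C:2](/C)[CH2:7]C.O[OH:3]`. C7-H7 of the alkane breaks and C2-O3 of the other reactant breaks. C2-C7 forms and O3-H7 forms. The products are `[H]/N=[C:2](/C)[CH2:7]C` and `O[OH:3]`. The reacting atoms C2, O3, H7 and C7 make a ring of four atoms at the transition state.

The forecaster reasoned that a plain alkane carbon-hydrogen bond would be hard to open in so tight a ring. It reasoned that the hydrogen would have to bridge two centres at a sharp angle. To the forecaster, neither the hydrogen transfer nor the new carbon-carbon bond should get much help from polarisation. The forecaster thought the imine nitrogen could take up some electron density as the carbon-oxygen bond loosens, and it thought the peroxy oxygen would be a fair leaving group. The two methyl groups were expected to give only weak inductive support. From all this the forecaster expected a very high barrier.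

On the look of the transition state, the forecaster argued that the bonds lost and the bonds won should roughly balance. It reasoned that a balanced exchange with all four bonds changing evenly should put the transition state in the middle. The forecaster pictured the carbon-oxygen bond stretched well past its normal length, and it pictured the new oxygen-hydrogen bond as partly made.

The RGD1 data set gives the saddle point and the energies: electronic energies at B3LYP-D3/TZVP in the gas phase, each side as the set optimised it, each molecule on its own. Ours, on the set's geometries, are the bond orders (Wiberg, IAO basis) and the IAO charges, at B3LYP-D3(BJ)/def2-SVP. The set assigned the saddle point to this reaction with a trained classifier, and it reports no path followed from it at a DFT level.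

The geometry of the four-atom ring comes before the energies. For the leaving oxygen, the optimised saddle point has a C2-O3 distance of 2.11 Å at the transition state. Against that length, the forecast of 1.98 Å for C2-O3 is 0.13 Å shorter than the calculated value and counts as a hit. The hydrogen sits between its two partners, with a C7-H7 distance of 1.33 Å and an O3-H7 distance of 1.34 Å. For the oxygen side of that pair, the forecast of 1.25 Å for O3-H7 is 0.09 Å shorter than the calculated value and counts as a hit. The remaining edge of the ring is the new carbon-carbon contact, and the structure shows a C2-C7 distance of 2.13 Å.

Bond orders tell how much bonding is present along each edge. Of the two breaking bonds, the bond order of C7-H7 at the transition state, 0.43, is larger than that of C2-O3, 0.26. Of the two forming bonds, the bond order of C2-C7 at the transition state, 0.32, and that of O3-H7, 0.30, are about the same. Each bond's share of its own change can be set beside these values: C2-O3 has made 74% of its change in bond order at the transition state, and C7-H7 has made 55% of its change in bond order. On the forming side, C2-C7 has made 32% of its change in bond order, and O3-H7 has made 35% of its change in bond order. By these shares the four bonds change less evenly than the forecaster expected, with breaking ahead of forming. Around carbon C2, at the transition state, C2-C7 is less advanced than C2-O3. Over the whole ring, the four forming and breaking bonds have made 49% of their change in bond order on average at the transition state. As to where the saddle point stands between the two sides, the blind forecast that the transition state would be central holds: the saddle point is central.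

Now the energies. Between reactants and products the data set has a reaction energy of 10.9 kcal/mol. The way back from the ketimine and the peroxide meets a reverse barrier above the separate products that comes to 67.7 kcal/mol. In the forward direction the calculation gives a barrier above the separate reactants that comes to 78.6 kcal/mol. On that height, the blind forecast of 75.0 kcal/mol for the barrier lies 3.6 kcal/mol under the calculated value.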